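`C1CC1[N+:2](=[CH2:7])[O-:9].CC(C)OC[C:3]#[CH:4]`

Both reactions start from the same molecule, `[CH2:7]=[N+:2]([O-:9])C1CC1`, with a cyclopropyl ring on N2, the methylene carbon C7 doubly bound to N2, and O9 on N2. Both build the same five-membered ring on a terminal triple bond, C3-C4, where C4 carries a hydrogen and C3 carries a chain. Two bonds form, C7-C3 and O9-C4, as drawn here for the isopropoxy member: `C1CC1[N+:2](=[CH2:7])[O-:9].CC(C)OC[C:3]#[CH:4]>>CC(C)OC[C:3]1=[CH:4][O:9][N:2](C2CC2)[CH2:7]1`. C7-N2 drops to a single bond on the way, and C3-C4 to a double bond.

What differs is the chain. The isopropoxy member uses `[CH:4]#[C:3]COC(C)C` and the (methoxycarbonyl)methyl member uses `[CH:4]#[C:3]CCC(=O)OC`. In each, a methylene stands on C3, and that methylene bears the group that was changed. C3 gains a bond, the methylene stands next to it, and the changed group stands further off, one atom removed from C3.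

Two things have to be known. Does a change at that distance reach the barrier at all? And if it does, is anything different at the forming bonds?

The barrier has to be settled before anything else. Unless something else is named, barriers are counted from the separated molecules and given in electronic energy, in the gas phase, at ωB97M-V/def2-TZVP//B3LYP-D3(BJ)/def2-SVP. The calculation finds that from the (methoxycarbonyl)methyl member to the isopropoxy member the barrier in electronic energy above the separated molecules at ωB97M-V/def2-TZVP//B3LYP-D3(BJ)/def2-SVP in the gas phase goes down by 1.6 kcal/mol, from 13.3 kcal/mol to 11.7 kcal/mol.

A barrier alone says nothing about where a difference arises, and each transition state has to be read for itself. In each member the reacting atoms form a ring of five atoms there. Before any bond is judged, the terms need fixing: by bond order is meant the Wiberg bond order in the IAO basis, by charge the IAO charge, at B3LYP-D3(BJ)/def2-SVP. Where on the path does the saddle point stand? In the calculation, the transition state is early in both members.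

The chain stands on C3. The bond to ask about next is C7-C3, and then O9-C4 at the other end of the triple bond. The charges on the four atoms of these two bonds belong to the same inquiry. Does any of them separate the members? The two members are about the same in the share of its change in bond order that C7-C3 has made, the share of its change in bond order that O9-C4 has made, the charge on C7, the charge on O9, the charge on C3 and the charge on C4, all at the transition state.

Where does each step end? The products are `CC(C)OCC1=CON(C2CC2)C1` and `COC(=O)CCC1=CON(C2CC2)C1`. As computed, the reaction energy in electronic energy between the separate, relaxed molecules of the two sides at ωB97M-V/def2-TZVP//B3LYP-D3(BJ)/def2-SVP in the gas phase for the isopropoxy member, -52.0 kcal/mol, is lower than that for the (methoxycarbonyl)methyl member, -49.8 kcal/mol.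

A careful reader still wants the two barriers at the level of the geometries. On that count, the barrier in electronic energy above the separated molecules at B3LYP-D3(BJ)/def2-SVP in the gas phase for the isopropoxy member, 6.4 kcal/mol, is lower than that for the (methoxycarbonyl)methyl member, 7.5 kcal/mol.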